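Start with the drawing, and see which groups sit on the reacting atoms: `CC[C@H:2]([CH2:8]C(F)(F)F)[O:5][C:4](SC)=[S:9]>>CC/[CH:2]=[CH:8]\C(F)(F)F.CS[C:4](=[O:5])[SH:9]`. C2 carries an ethyl group and O5. C8, its neighbour, carries the trifluoromethyl group and H8. O5 is joined to C4, and C4 bears a methylthio group and a doubly bonded S9.

The step drawn here, read from left to right, is a Chugaev elimination.

What must change? H8-S9 forms, H8-C8 breaks and C2-O5 breaks. You can also read off the drawing that C8-C2 rises to a double bond, O5-C4 rises to a double bond and C4-S9 drops to a single bond. At the transition state the reacting atoms form a ring of six atoms.

What would you expect from these structures alone? The forecaster reasoned that the trifluoromethyl group on C8 would make H8 more acidic. It expected H8-C8 to change before C2-O5. The forecaster pictured two stages along the path. One stage should be dominated by the movement of H8, and a second should see C2-O5 complete its rupture. The forecaster judged that the transition state would be central. It reasoned that sulfur would be a willing acceptor of hydrogen and that the acidity of H8 should trim the barrier.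

Now walk the path with me from the reactant end. Unless the sentence names something else, read every energy as electronic energy at B3LYP-D3(BJ)/def2-SVP in the gas phase and every barrier as measured from the minimum at the reactant end of the path. Bond orders are Wiberg bond orders in the IAO basis and charges are IAO charges.

Keep your eye on the three bonds H8-S9, H8-C8 and C2-O5. 2% of the way along the stretch of the path in which the bonds change, the electronic energy at B3LYP-D3(BJ)/def2-SVP in the gas phase lies 21.3 kcal/mol above the minimum at the reactant end of the path; H8-S9 measures 2.21 Å (bond order 0.05), H8-C8 measures 1.10 Å (0.87), C2-O5 measures 1.55 Å (0.83).

Where does the transition state lie? The transition state lies at 58% of the stretch of the path in which the bonds change.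

How far have H8-S9, H8-C8 and C2-O5 moved there? The blind forecast that the transition state would be central holds: the three forming and breaking bonds have made 50% of their change in bond order at the transition state, on average: by that measure (under 40% early, over 60% late) it is central; where it lies on the way, in per cent of the stretch, is another measure.

Do these bonds change one after the other? The blind forecast that the path would run in two stages does not hold: along the path the bonds change in one stage.

Now the sequence. The forecast that H8-C8 would change before C2-O5 along the path has the numbers leaning against it: they put C2-O5 ahead, though not by enough on every measure for a firm call.

Next, set the three bonds side by side at the saddle point. C2-O5 is further along than H8-C8 at the transition state. H8-C8 and H8-S9 are about equally far along at the transition state. Each bond also has its own midpoint on the stretch. C2-O5 is half changed at 45% of the stretch of the path in which the bonds change, and H8-C8 is half changed at 61% of that stretch. H8-S9 is half changed at 62% of that stretch.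

How high is that saddle point? The calculation gives a barrier of 45.1 kcal/mol at ωB97M-V/def2-TZVP//B3LYP-D3(BJ)/def2-SVP in the gas phase, in electronic energy, above the minimum at the reactant end of the path. Beside it, the path itself has a barrier of 38.8 kcal/mol at B3LYP-D3(BJ)/def2-SVP in the gas phase, in electronic energy, above the minimum at the reactant end of the path. The blind forecast of 34.0 kcal/mol for the barrier in electronic energy above the minimum at the reactant end of the path at B3LYP-D3(BJ)/def2-SVP in the gas phase proved 4.8 kcal/mol too low.

Now go on over the top, and look once more at H8-S9, H8-C8 and C2-O5. 98% of the way along the stretch of the path in which the bonds change, the electronic energy at B3LYP-D3(BJ)/def2-SVP in the gas phase lies 25.3 kcal/mol above the minimum at the reactant end of the path; H8-S9 measures 1.36 Å (bond order 0.91), H8-C8 measures 1.99 Å (0.05), C2-O5 measures 2.39 Å (0.04). The point at 98% of that stretch is not the path's end: its energy stands 10.8 kcal/mol above the minimum at the product end of the path. The step has a reaction energy of 14.5 kcal/mol at B3LYP-D3(BJ)/def2-SVP in the gas phase, in electronic energy, between the minima at the two ends of the path.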